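How high is the barrier when the two ring systems of this acid turn against each other? An exam answer begins at the drawing, which shows a benzisoxazole acid: `c1c[cH:6][c:9]([c:2]([Cl:1])c1)-[c:4]1[c:7]2[cH:8]cc(OCC(=O)O)c(c2o[n:5]1)Cl`. Energies and structures rest on a neural network potential, OrbMol v2. The fused part of the molecule joins a five-membered ring, holding an oxygen bonded to N5, to a benzo ring. That benzo ring carries a second chlorine and an oxyacetic acid chain, and both lie at the edge remote from the moving part. The moving part is the single bond C4-C9, which ties the five-membered ring to a separate benzene ring. What happens here is the passage of two linked aromatic rings through a common plane. The candidate now reads the atoms flanking this bond. Around C4-C9, N5 is bare, C7 belongs to a fused ring, C6 bears a hydrogen and C2 bears a chlorine. Two further labels deserve attention: H8 sits on the benzo carbon bonded to C7, and H6 sits on C6.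

The drawing leaves several questions open. Which edge of one ring meets which edge of the other on the way over? How far must the rings turn to get there? How tight do the contacts between the edges become? Does the bond C4-C9 stretch, or the angle at C9 open, during the passage? Does the final form end level with the starting form?

The three points answer these in turn. At the top of the barrier C7 faces C6 and N5 faces C2. At the top of the barrier the twist of one ring against the other comes to 0°; it is about 60° in the starting form and about 55° in the final form. At the top of the barrier the torsion C7-C4-C9-C2 comes to 180°. Where C7 passes C6, the nearest approach is H8···H6 at 1.83 Å. At the top of the barrier, where N5 meets C2, N5···Cl1 is down to 2.87 Å. C4-C9 is 1.48 Å at all three points, and the angle C4-C9-C6 is 118° at all three points. The potential was built to copy ωB97M-V/def2-TZVPD.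

With the shapes settled, the answer turns to the energies. Counting starts at the starting form, in gas-phase electronic energy. The passage over the top costs a 4.9 kcal/mol barrier. The path started from one starting conformer. End minus start comes to 0.2 kcal/mol, and the two count as level. The passage with C7 facing C2 was not computed.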